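Which bonds have to be made and broken here? Read them off the reaction `C/[CH:2]=[CH:6]\O.[H]/N=[C:8](/C)[N:7](C)O>>[H]/N=[C:8](/C)[CH:2](C)[CH:6](O)[N:7](C)O`: C8-C2 and N7-C6 form, N7-C8 breaks, and C6-C2 drops to a single bond. Now follow the atoms through the drawing. C8 starts out joined to N7 and ends up joined to C2. N7 ends up on C6, the carbon that carries the hydroxyl group, and C2 keeps its methyl group. So the two carbons of the double bond come to stand between C8 and N7, and you have one new chain in place of two separate molecules.

The saddle point for this change and the minima on both sides were optimised at B3LYP-D3(BJ)/def2-SVP, and every other level you meet today is a single point on those geometries. At that saddle point the reacting atoms form a ring of four atoms. How high does this saddle point lie, and how much does the answer depend on the level you ask?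

Let us set the convention: energies are given in electronic energy at B3LYP-D3(BJ)/def2-SVP in the gas phase, unless something else is named, and a barrier is counted from the separated molecules. On that footing the calculation arrives at a 48.4 kcal/mol barrier in electronic energy above the separated molecules at B3LYP-D3(BJ)/def2-SVP in the gas phase. What do you get with the dispersion term left out? You get a 58.1 kcal/mol barrier in electronic energy above the separated molecules at B3LYP/def2-SVP//B3LYP-D3(BJ)/def2-SVP in the gas phase. And with another functional and another basis set? On those same geometries you find a 53.5 kcal/mol barrier in electronic energy above the separated molecules at M06-2X/def2-TZVP//B3LYP-D3(BJ)/def2-SVP in the gas phase.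

Now put each of those beside the geometry's own level, in the same order. What does the dispersion term do? At B3LYP-D3(BJ)/def2-SVP, in electronic energy, the D3(BJ) dispersion term lowers the barrier, counted from the separated molecules, by 9.7 kcal/mol. And the remaining level? Going from B3LYP-D3(BJ)/def2-SVP to M06-2X/def2-TZVP//B3LYP-D3(BJ)/def2-SVP, in electronic energy in the gas phase, raises the barrier, counted from the separated molecules, by 5.1 kcal/mol.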